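`C=C/[CH:4]=[N+:9](/C)[O-:8].O=C1OC[CH:6]=[CH:3]1`

Start with what sits on the reacting atoms. On one partner, C4 carries a vinyl group and one hydrogen and is double-bonded to N9. N9 holds a methyl group and O8, with the positive charge on N9 and the negative charge on O8. The other partner is a five-membered ring ester. C3 sits next to the carbonyl carbon, C6 sits next to the ring's methylene group, and the ring's double bond joins C3 to C6. As drawn, the two partners combine like this: `C=C/[CH:4]=[N+:9](/C)[O-:8].O=C1OC[CH:6]=[CH:3]1>>C=C[C@@H:4]1[N:9](C)[O:8][C@H:3]2C(=O)OC[C@@H:6]12`.

As drawn, from left to right, this step is a 1,3-dipolar cycloaddition of a nitrone to an alkene.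

Reading the two sides, C4-C6 is a new bond and O8-C3 is a new bond. C4-N9 drops to a single bond, and C6-C3 drops to a single bond. The product keeps the ring ester and gains a second five-membered ring, which holds N9 and O8, while the vinyl group stays on C4.

The saddle point and the minima on both sides were optimised at B3LYP-D3(BJ)/def2-SVP, and every other level here is a single point on those structures. At the saddle point the reacting atoms form a ring of five atoms, and the arrangement is endo: the rest of the alkene's ring, the ring that holds C6 and C3, points to the side of N9.

How high is the barrier to this ring closure, and how much energy separates the two ends? What does each further level give on these structures?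

One note on the numbers: the setting, unless another is named: electronic energy, B3LYP-D3(BJ)/def2-SVP, the gas phase, with a barrier measured from the complex of the two partners.

At the geometry's own level, the calculation arrives at a barrier of 23.0 kcal/mol above the complex of the two partners, in electronic energy at B3LYP-D3(BJ)/def2-SVP in the gas phase. Alongside it stands a reaction energy that comes to -4.1 kcal/mol between the minima at the two ends of the path, in electronic energy at B3LYP-D3(BJ)/def2-SVP in the gas phase.

The first single point keeps the basis set of the geometry's own level and leaves the dispersion term off. Here the step costs a barrier of 25.0 kcal/mol above the complex of the two partners, in electronic energy at B3LYP/def2-SVP//B3LYP-D3(BJ)/def2-SVP in the gas phase. Beside that comes a reaction energy that comes to -2.7 kcal/mol between the minima at the two ends of the path, in electronic energy at B3LYP/def2-SVP//B3LYP-D3(BJ)/def2-SVP in the gas phase. In electronic energy in the gas phase, the change from B3LYP-D3(BJ)/def2-SVP to B3LYP/def2-SVP//B3LYP-D3(BJ)/def2-SVP raises the barrier, counted from the complex of the two partners, by 2.0 kcal/mol.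

The next level puts the dispersion term back and changes only the basis set. For this one the computed climb is a barrier of 22.3 kcal/mol above the complex of the two partners, in electronic energy at B3LYP-D3(BJ)/6-31G(d)//B3LYP-D3(BJ)/def2-SVP in the gas phase. With it goes a reaction energy that comes to -6.0 kcal/mol between the minima at the two ends of the path, in electronic energy at B3LYP-D3(BJ)/6-31G(d)//B3LYP-D3(BJ)/def2-SVP in the gas phase. In electronic energy in the gas phase, the change from B3LYP-D3(BJ)/def2-SVP to B3LYP-D3(BJ)/6-31G(d)//B3LYP-D3(BJ)/def2-SVP moves the barrier, counted from the complex of the two partners, by 0.7 kcal/mol: the two values count as about the same.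

The last level changes both the functional and the basis set. On the optimised structures it yields a barrier of 26.7 kcal/mol above the complex of the two partners, in electronic energy at ωB97X-D/def2-TZVP//B3LYP-D3(BJ)/def2-SVP in the gas phase. Next to that stands a reaction energy that comes to -9.4 kcal/mol between the minima at the two ends of the path, in electronic energy at ωB97X-D/def2-TZVP//B3LYP-D3(BJ)/def2-SVP in the gas phase. In electronic energy in the gas phase, the change from B3LYP-D3(BJ)/def2-SVP to ωB97X-D/def2-TZVP//B3LYP-D3(BJ)/def2-SVP raises the barrier, counted from the complex of the two partners, by 3.7 kcal/mol.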